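The cyclopropyl member: `Cl[C:8]1=[C:3](C2CC2)[O:5][C:7](=[O:4])[C:1]1=[O:2]>>[O+:4]#[C-:7].Cl[C:8]([C:3](C1CC1)=[O:5])=[C:1]=[O:2]`

The 4-acetylphenyl member: `CC(=O)c1ccc([C:3]2=[C:8](Cl)[C:1](=[O:2])[C:7](=[O:4])[O:5]2)cc1>>CC(=O)c1ccc([C:3]([C:8](Cl)=[C:1]=[O:2])=[O:5])cc1.[C-:7]#[O+:4]`

Taken from left to right as drawn, each of the two reactions is a loss of carbon monoxide from a furan-2,3-dione to an alpha-oxoketene.

The cyclopropyl member and the 4-acetylphenyl member start from the same five-membered ring: one ring oxygen, two adjacent carbonyl carbons and two alkene carbons, one of which bears chlorine. In each, the left-hand side is this one molecule and the right-hand side is two molecules, carbon monoxide and an open chain. The ring atoms carry the same labels in the two drawings. O5 links C3 to C7; C7 bears O4 and is joined to C1; C1 bears O2 and is joined to C8; C8 carries the chlorine and a double bond to C3. On the right-hand side O5-C7 and C7-C1 are gone, and the ring with them. C7 and O4 stand alone as carbon monoxide, drawn with a triple bond where the left-hand side has a double bond. O5-C3 rises to a double bond, C1-C8 rises to a double bond, and C8-C3 drops to a single bond. The open chain runs from C3, now a carbonyl carbon, through C8 to C1, which has double bonds to C8 and O2.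

The one group that differs stands on C3. The cyclopropyl member has a three-membered carbon ring there, the 4-acetylphenyl member a benzene ring with an acetyl group at its opposite end. On both sides each group sits directly on C3, an atom whose bonds change, and the acetyl group stands beyond the benzene ring from that atom.

Structures are not part of the comparison: reactants and products are those of B3LYP-D3(BJ)/def2-SVP, and so are the harmonic frequencies; for both members the reaction energy is taken between the separate, relaxed molecules of the two sides, right-hand side less left-hand side; neither the level nor the medium changes: each number is a reaction energy at B3LYP-D3(BJ)/def2-SVP in the gas phase; two reaction energies within 1.0 kcal/mol of each other are too close to call; otherwise the more negative one is named as the lower; a molecule's zero-point-corrected energy takes in, beside the electronic energy, the energy that its harmonic vibrations keep at absolute zero.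

In electronic energy, 25.6 kcal/mol is computed as the reaction energy of the cyclopropyl member, 28.8 kcal/mol as that of the 4-acetylphenyl member: a difference of 3.2 kcal/mol, and the cyclopropyl member lies lower.

In the zero-point-corrected energy the cyclopropyl member shows a reaction energy of 21.5 kcal/mol, the 4-acetylphenyl member one of 24.6 kcal/mol; the difference comes to 3.1 kcal/mol, and the lower value belongs to the cyclopropyl member.

Run the 4-acetylphenyl member's reaction forwards and the cyclopropyl member's backwards, on paper: the energy of that exchange is the 4-acetylphenyl member's reaction energy less the cyclopropyl member's.

On going from electronic energy to the zero-point-corrected energy the reaction energy of the cyclopropyl member shifts by -4.1 kcal/mol, the one of the 4-acetylphenyl member by -4.2 kcal/mol; that takes the difference from +3.2 kcal/mol to +3.1 kcal/mol: a change of 0.1 kcal/mol.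

From 281 reactions of this class 387 pairs were formed and counted: a pair's difference changes by a median of 0.1 kcal/mol, against 4.3 kcal/mol for a reaction energy alone, both as sizes; in eight pairs out of ten the change is 0.2 kcal/mol or less; of 227 pairs with a lower member in electronic energy, that member is still the lower in the zero-point-corrected energy in 222, the other one in none, and the call is too close in 5; the pairs counted for the class include this pair.

For a pair of the class that was not counted, no correction is applied: the difference in electronic energy is taken over in the zero-point-corrected energy, and eight times out of ten that misses by 0.2 kcal/mol or less; of the 227 ranked pairs the ranking survives in 222; single reaction energies are shifted at least twice as much, 4.3 kcal/mol against 0.1 kcal/mol in the median; the counts compare one setting with the other and give no verdict on the harmonic treatment.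

In this pair the difference changes by 0.1 kcal/mol, within the rule's 0.2 kcal/mol; and the cyclopropyl member keeps the lower reaction energy from electronic energy to the zero-point-corrected energy.

How often such an estimate holds was counted on some computed cases of the class; for further cases it may hold less often.

With the geometries unchanged, a better level, ωB97M-V/def2-TZVP, gives electronic reaction energies of +18.6 kcal/mol for the cyclopropyl member and +20.1 kcal/mol for the 4-acetylphenyl member.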